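Groups first, read off `CO[C:6](=[CH:3]/[CH:1]=[CH2:5])/[CH:11]=[CH:7]\[CH3:2]>>CO[C:6](/[CH:3]=[CH:1]\[CH3:5])=[CH:11]/[CH:7]=[CH2:2]`: the two reacting carbons are the ends of an open seven-carbon chain, with C2 a methyl carbon that carries H2 and C5 a methylene end, and a methoxy group sits on C6, the middle carbon of that chain. The step drawn here, read from left to right, is a [1,7]-sigmatropic hydrogen shift.

Starting from the methyl end, the reactant's chain runs C2, C7, C11, C6, C3, C1, C5, with double bonds at C7-C11, C6-C3 and C1-C5 and single bonds between them. C7, C11, C3 and C1 each carry one hydrogen and no other group. C6 carries no hydrogen, and the methoxy oxygen is the one atom in the molecule other than carbon and hydrogen. As drawn, C6 and C2 stand cis across the C7-C11 double bond, and C1 and C11 stand cis across the C6-C3 double bond.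

The H2-C2 bond breaks and the H2-C5 bond forms, joining H2 to the far end of the chain. Each of the six carbon-carbon bonds of the chain changes: C2-C7 rises to a double bond, C7-C11 drops to a single bond, C11-C6 rises to a double bond, C6-C3 drops to a single bond, C3-C1 rises to a double bond, and C1-C5 drops to a single bond. No bond of the methoxy group changes. In the product C5 is a methyl carbon bearing the former H2, C2 is a methylene end, and the double bond at C6 goes to C11. C3 and C7 stand cis across that double bond, and C6 and C5 stand cis across the C3-C1 double bond. With the labels dropped, the two sides are the same structure.

Counted from the reactant at its lowest located minimum: electronic energies, gas phase, geometries from B3LYP-D3(BJ)/def2-SVP throughout. This step's barrier is 25.1 kcal/mol at B3LYP/def2-SVP and 22.7 kcal/mol at B3LYP-D3(BJ)/def2-SVP: it moves by -2.4 kcal/mol. Of its class 210 steps are computed alike: for them that move has a median of -2.5 kcal/mol, and eight of ten lie between -4.8 kcal/mol and -1.0 kcal/mol: this step lies inside that span. What to allow for on a next step of this class computed alike: 2.3 kcal/mol around the barrier at B3LYP/def2-SVP with the class's median added, as in eight of ten or more of these steps. For this step too the sum came within the allowance: 22.6 kcal/mol, 0.1 kcal/mol from its barrier at B3LYP-D3(BJ)/def2-SVP; with nothing added the two barriers lie 2.4 kcal/mol apart; this step is one of the 210 steps counted.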